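In `COC(=O)[C:2]1=[CH:9][C@H:4]2C[C@@H](c3ncco3)[C@@H:7]1[O:3][C:6]2=O>>COC(=O)[C:2]1=[CH:7][C@H](c2ncco2)C[CH:4]=[CH:9]1.O=[C:6]=[O:3]` the bonds to name are C4-C6 and C7-O3, and both break. As drawn, from left to right, this step is a retro-Diels-Alder loss of carbon dioxide from the bicyclic adduct of a 2-pyrone and an alkene. The reactant is a six-membered carbon ring bridged by a lactone. Going round the ring one meets C2, C9, C4, a methylene carbon, a carbon that bears an oxazole ring, and C7. The oxazole is joined through the carbon between its nitrogen and oxygen. C2 carries the methyl ester and is double-bonded to C9. C4 and C7 are the bridgeheads, each with one hydrogen, and the bridge between them is two atoms long: C4 is bonded to the carbonyl carbon C6, and C6 runs through the ring oxygen O3 to C7. C6 also holds the carbonyl oxygen, which becomes the second oxygen of the carbon dioxide. The bridge leaves as carbon dioxide, `O=[C:6]=[O:3]`, in which O3-C6 rises to a double bond. In the carbon ring, C4-C9 rises to a double bond, C2-C7 rises to a double bond, and C9-C2 drops to a single bond. What is new in `COC(=O)[C:2]1=[CH:7][C@H](c2ncco2)C[CH:4]=[CH:9]1` is a conjugated diene across C7, C2, C9 and C4, with the methyl ester on the inner carbon C2, and beyond the ring C4 and C7 each bear one hydrogen. On geometries from B3LYP-D3(BJ)/def2-SVP throughout: electronic energies in the gas phase, with barriers from the reactant at its lowest located minimum. The barrier of this step: 34.4 kcal/mol at B3LYP-D3(BJ)/def2-SVP; 31.4 kcal/mol at B3LYP-D3(BJ)/def2-TZVP; the move, -3.0 kcal/mol. For that change the class's median is -2.4 kcal/mol over 244 steps computed alike; eight of ten lie between -3.0 kcal/mol and -1.9 kcal/mol; this step lies at the lower edge of that span. An estimate for a next step of the class computed alike: its barrier at B3LYP-D3(BJ)/def2-SVP and the class's median on top, 0.6 kcal/mol either way, for the barrier at B3LYP-D3(BJ)/def2-TZVP; eight of ten or more of the counted steps bear that out. With nothing added this step's barriers at B3LYP-D3(BJ)/def2-SVP and at B3LYP-D3(BJ)/def2-TZVP lie 3.0 kcal/mol apart; once the median is added the distance is 0.6 kcal/mol (the sum: 32.0 kcal/mol): within the allowance. This step is itself among the 244 steps counted. With the geometries unchanged, a better level, ωB97M-V/def2-TZVP, gives this step a barrier of 40.7 kcal/mol.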